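The forecaster has the structures, the bonds that change, the level and the medium, and it has no number of the calculation, neither an energy nor a length. We write the reaction on the board as it was given: `C[S@@:6](=[O:5])[S:1][CH:7]1CCCC1>>C[S:6][OH:5].C1CC[C:7](=[S:1])C1`. As drawn, from left to right, this step is a syn elimination of a thiosulfinate over five centres, giving a thiocarbonyl compound and a sulfenic acid. C7 belongs to a five-membered carbocycle and carries H7 and S1. S1 is bonded to S6, and S6 carries O5 and a methyl group. As drawn, H7-O5 forms, H7-C7 and S1-S6 break, C7-S1 rises to a double bond and S6-O5 drops to a single bond. H7, C7, S1, S6 and O5 form a ring of five atoms at the transition state.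

The forecaster pictured O5 reaching back to pluck H7 from C7 while S1-S6 let go. The forecaster reasoned that S1-S6 was long and weak, so its rupture should cost less than a carbon-sulfur rupture and push the barrier down. The forecaster reasoned that a carbon-sulfur double bond would be poorer than a carbon-carbon one, which should push the barrier back up. The forecaster judged the two pushes against each other and guessed one figure for the barrier. It expected H7 to stand between C7 and O5 and guessed a length for H7-O5. It expected S1-S6 to be stretched but unsevered since the new double bond to C7 would be incomplete. The forecaster concluded that the transition state should be central because both events would stand partway along.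

Now to the saddle point, which carries a single imaginary frequency of 1186i cm-1. We look at the mode itself: of the stretching of the three forming and breaking bonds in the imaginary mode, H7-O5 makes up 49%, and of the stretching of the three forming and breaking bonds in the imaginary mode, H7-C7 makes up 51%. For the third bond, of the stretching of the three forming and breaking bonds in the imaginary mode, S1-S6 makes up 0%.

Next we take the distances around H7. The carbon side begins with H7-C7 measuring 1.10 Å at the reactant end of the path, and the saddle point has H7-C7 measuring 1.34 Å at the transition state. On the oxygen side the path ends with H7-O5 measuring 0.98 Å at the product end of the path, and the saddle point has H7-O5 measuring 1.24 Å at the transition state. The forecast of 1.35 Å for H7-O5 came out 0.11 Å too long.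

We turn to the sulfur-sulfur bond, which begins with S1-S6 measuring 2.23 Å at the reactant end of the path, and the optimised saddle point has S1-S6 measuring 2.61 Å at the transition state. The forecast of 2.65 Å for S1-S6 came out 0.04 Å too long, which counts as a hit. Around the ring, the same structure has an angle H7-C7-S1-S6 of -3° at the transition state.

How far has each bond come? Bond orders are Wiberg bond orders in the IAO basis and charges are IAO charges, at B3LYP-D3(BJ)/def2-SVP. Around the hydrogen we write down H7-O5 with a bond order of 0.44 at the transition state and H7-C7 with a bond order of 0.44. H7-O5 and H7-C7 are about equally far along at the transition state. The bond order of H7-C7 at the transition state, 0.44, and that of S1-S6, 0.40, are about the same. Among the heavy atoms we note C7-S1 with a bond order of 1.35 at the transition state and S6-O5 with a bond order of 1.10. The charges on S6 and O5 begin with 0.96 e on S6 at the reactant end of the path and -0.80 e on O5. At the saddle point they stand at 0.68 e on S6 at the transition state and -0.65 e on O5.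

Progress comes next. H7-O5 has made 54% of its change in bond order; H7-C7 has made 51% of its change in bond order; S1-S6 has made 47% of its change in bond order. On average the three forming and breaking bonds stand at 51% of their change in bond order. Along the path H7-O5 and S1-S6 change together, and the path has a single stage. The blind forecast that the transition state would be central holds: this is a central transition state.

That leaves the energies. Unless something else is named, an energy here is an electronic energy at ωB97M-V/def2-TZVP on geometries from B3LYP-D3(BJ)/def2-SVP in the gas phase and a barrier is counted from the reactant at its lowest located minimum. Between the two sides of the reaction we have a reaction energy of 15.2 kcal/mol at ωB97M-V/def2-TZVP//B3LYP-D3(BJ)/def2-SVP in the gas phase, in electronic energy, between the separate, relaxed molecules of the two sides. A continuum medium enters briefly: at B3LYP-D3(BJ)/def2-SVP, in electronic energy, a conductor-like polarizable continuum model of acetonitrile in place of the gas phase raises the barrier, counted from the reactant at its lowest located minimum, by 1.8 kcal/mol. And how high is the climb itself? Keeping the structures of the saddle point and of the minima on both sides as B3LYP-D3(BJ)/def2-SVP gave them, the barrier in electronic energy above the reactant at its lowest located minimum in the gas phase is 15.5 kcal/mol at B3LYP-D3(BJ)/def2-SVP, 17.7 kcal/mol at B3LYP/6-31G(d), 24.4 kcal/mol at PBE0-D3(BJ)/def2-TZVP, 18.3 kcal/mol at ωB97X-D/def2-SVP and 28.0 kcal/mol at ωB97M-V/def2-TZVP. The blind forecast of 31.0 kcal/mol for the barrier in electronic energy above the reactant at its lowest located minimum at ωB97M-V/def2-TZVP//B3LYP-D3(BJ)/def2-SVP in the gas phase came out 3.0 kcal/mol too high.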